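`[CH3:6][OH:4].FC[CH:3]=[O:9]>>[CH2:6]=[O:4].FC[CH2:3][OH:9]`

`[CH3:6][OH:4].N#Cc1ccc(C[CH:3]=[O:9])cc1>>[CH2:6]=[O:4].N#Cc1ccc(C[CH2:3][OH:9])cc1`

Taken from left to right as drawn, the one reaction is an uncatalysed transfer of two hydrogens from an alcohol to a carbonyl group and so is the other.

The fluoro member and the 4-cyanophenyl member have one left-hand molecule in common, the alcohol `[CH3:6][OH:4]`, and one right-hand molecule in common, `[CH2:6]=[O:4]`. The second molecule on the left is an aldehyde in each case: `FC[CH:3]=[O:9]` in the fluoro member and `N#Cc1ccc(C[CH:3]=[O:9])cc1` in the 4-cyanophenyl member. The right-hand side holds the corresponding primary alcohols, `FC[CH2:3][OH:9]` and `N#Cc1ccc(C[CH2:3][OH:9])cc1`. The bond changes are common to both reactions. The right-hand side has two bonds that the left-hand side lacks, H6-C3 and H4-O9, and two bonds of the left-hand side are gone, H6-C6 and O4-H4. C6-O4 rises to a double bond, and C3-O9 drops to a single bond. The one changed group is the substituent on the methylene carbon bonded to C3: a fluorine atom in the fluoro member, and in the 4-cyanophenyl member a benzene ring with its cyano group at the ring position opposite the point of attachment. On each side the group stands on that methylene carbon, the neighbour of C3.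

The level B3LYP-D3(BJ)/def2-SVP and electronic energy are common to the four reaction energies; two reaction energies within 1.0 kcal/mol of each other are too close to call; otherwise the more negative one is named as the lower; one definition serves both members: right-hand side less left-hand side, taken between the separate, relaxed molecules of the two sides; reactants and products keep their gas-phase structures, and the solvent model is applied to these in a single-point calculation.

In the gas phase the fluoro member shows a reaction energy of 0.1 kcal/mol, the 4-cyanophenyl member one of 2.6 kcal/mol; the fluoro member's reaction energy is the lower of the two, by 2.5 kcal/mol.

The reaction energies in a conductor-like polarizable continuum model of toluene are 0.4 kcal/mol (the fluoro member) and 3.5 kcal/mol (the 4-cyanophenyl member); the fluoro member's reaction energy is the lower of the two, by 3.1 kcal/mol.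

On paper, the 4-cyanophenyl member's reaction forwards and the fluoro member's backwards add up to an exchange, whose energy is the 4-cyanophenyl member's reaction energy less the fluoro member's.

The step from the gas phase to the conductor-like model of toluene changes the reaction energy of the fluoro member by +0.3 kcal/mol and that of the 4-cyanophenyl member by +0.9 kcal/mol: the difference goes from +2.5 kcal/mol to +3.1 kcal/mol, a change of 0.6 kcal/mol.

The count for this class covers 242 pairs built from 215 reactions: one reaction energy shifts by 0.5 kcal/mol and a pair's difference by 0.3 kcal/mol (median sizes); in eight pairs out of ten the difference changes by 0.6 kcal/mol at most; a lower member can be named in the gas phase in 153 pairs: in the conductor-like model of toluene the same member is lower in 146, the other in none, and the call is too close in 7; this pair is part of that count.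

Looking ahead to the next pair of this class, estimate the difference in the conductor-like model of toluene by the one in the gas phase; eight times out of ten the two lie within 0.6 kcal/mol; the ranking is kept in 146 of 153 ranked pairs; single reaction energies are shifted more, but less than twice as much: 0.5 kcal/mol against 0.3 kcal/mol in the median; agreement between the two settings is counted; the accuracy of the continuum model is a separate matter.

This pair: a change of 0.6 kcal/mol in the difference, within the 0.6 kcal/mol that covers eight pairs in ten; the fluoro member stays the lower member, in the gas phase and in the conductor-like model of toluene.

How often such an estimate holds was counted on some computed cases of the class; for further cases it may hold less often.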